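In `C/[C:1](=[CH:3]/[C:4](C1CC1)=[O:6])[O:5][SiH:2](C)C>>C[C:1](/[CH:3]=[C:4](/C1CC1)[O:6][SiH:2](C)C)=[O:5]`, O6-Si2 has to be made and O5-Si2 has to be broken, but which other bonds change, and what can you tell me about the barrier of this step?

As drawn, from left to right, this step is a 1,5-shift of a silyl group between the two oxygens of a silyl enol ether of a 1,3-dicarbonyl compound.

Let us read the reactant from the left. C1 carries a methyl group, and it is joined to O5 by a single bond and to C3 by a double bond. O5 holds the silicon: besides O5, Si2 carries one hydrogen and two methyl groups. C3 carries one hydrogen and links C1 to C4. C4 is a carbonyl carbon: it bears a cyclopropyl group, a ring of three carbons, and its double bond goes to O6, which has no other partner. The reactant therefore has an enol ether at one end, with O5 on C1, and a ketone at the other, with O6 on C4, and C3 stands between them. The two ends differ in the methyl group on C1 and the cyclopropyl group on C4.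

Si2 passes from one oxygen to the other, so O5-Si2 breaks and O6-Si2 forms. The chain between the two oxygens changes as well: C1-O5 rises to a double bond, C3-C1 drops to a single bond, C4-C3 rises to a double bond, and O6-C4 drops to a single bond. In the product, `C[C:1](=[O:5])/[CH:3]=[C:4](\[O:6][SiH:2](C)C)C1CC1`, C1 now bears a ketone oxygen, and C4 bears the silylated oxygen.

Electronic energies in the gas phase, barriers from the reactant at its lowest located minimum; both levels on geometries from B3LYP-D3(BJ)/def2-SVP. 6.1 kcal/mol at B3LYP-D3(BJ)/def2-SVP, 7.1 kcal/mol at B3LYP-D3(BJ)/def2-TZVP: this step's barrier moves by +1.0 kcal/mol between the two. That move has a median of +0.7 kcal/mol in its class (100 steps computed alike) and runs from +0.2 kcal/mol to +1.4 kcal/mol in eight of ten: this step lies inside that span. For a next step of this class computed alike: add the class's median to the barrier at B3LYP-D3(BJ)/def2-SVP and allow for 0.7 kcal/mol: in eight of ten or more of these steps the sum lay that near the barrier at B3LYP-D3(BJ)/def2-TZVP. This step's own sum, 6.8 kcal/mol, misses its barrier at B3LYP-D3(BJ)/def2-TZVP by 0.3 kcal/mol: within the allowance; without the median added the miss is 1.0 kcal/mol; this step is one of the 100 steps counted.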